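`F[C:4]1=[CH:3][C@@H:1](c2ccccc2)[N:2]=[N:7][CH2:8]1`

Fluorine sits on C4 and a phenyl group sits on C1 in `F[C:4]1=[CH:3][C@@H:1](c2ccccc2)[N:2]=[N:7][CH2:8]1>>F[C:4](/[CH:3]=[CH:1]\c1ccccc1)=[CH2:8].[N:2]#[N:7]`.

As drawn, from left to right, this step is a retro-Diels-Alder loss of dinitrogen from a 3,6-dihydropyridazine to a diene.

What is the reactant? The reactant `F[C:4]1=[CH:3][C@@H:1](c2ccccc2)[N:2]=[N:7][CH2:8]1` is a six-membered ring of four carbon atoms and two nitrogen atoms. Read around the ring, the atoms run C1, N2, N7, C8, C4, C3 and back to C1. The ring holds two double bonds: one joins N2 and N7, and the other joins C3 and C4.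

What does each reacting atom bear? C1 is a stereocentre with one hydrogen and the phenyl group, and its ring neighbours are N2 and C3. C8 is a methylene carbon with two hydrogens, and its ring neighbours are N7 and C4. C3 bears one hydrogen, and C4 bears the fluorine. N2 and N7 bear no substituent at all.

Which bonds break? Two do, C1-N2 and C8-N7. These are the two carbon-nitrogen bonds of the ring, so the ring opens at both and N2 and N7 part from the four carbons as one molecule. No bond forms between atoms that were unbonded in the reactant.

Which bonds change their order? C1-C3 rises to a double bond. C4-C8 rises to a double bond. C3-C4 drops to a single bond. N7-N2 rises to a triple bond.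

What comes out? The products are the open-chain diene `[CH2:8]=[C:4](F)/[CH:3]=[CH:1]\c1ccccc1` and dinitrogen `N#N`. The diene has a methylene end at C8, double-bonded to the fluorine-bearing C4. C1 has lost its stereocentre and now bears its hydrogen and the phenyl group on a double bond, drawn with the phenyl group and C4 cis across C1-C3.

Counted from the reactant at its lowest located minimum; in this class one molecule passes through the saddle point; all at B3LYP-D3(BJ)/def2-SVP, geometries and harmonic frequencies too, as an ideal gas at 298.15 K and 1 atm.

The Gibbs free energy of activation is the electronic barrier plus the changes in zero-point energy and thermal enthalpy, plus the entropy term, which is minus the temperature times the change in entropy.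

9.1 kcal/mol in electronic energy, 7.4 kcal/mol in free energy: a correction of -1.7 kcal/mol.

In the 337 reactions counted for this class the median correction is -1.9 kcal/mol, four in five from -2.3 kcal/mol to -1.3 kcal/mol; here it lies inside that range.

Taking 1.9 kcal/mol off the electronic barrier of each of these reactions gave the one in free energy to within 0.6 kcal/mol in at least four cases in five: the margin to keep.

Here: 9.1 kcal/mol less 1.9 kcal/mol leaves 7.2 kcal/mol, against 7.4 kcal/mol computed: 0.2 kcal/mol apart, inside the margin.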